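`CS[C:6](=[S:3])[O:4][CH2:7]/[CH:2]=[CH:8]/O[Si](C)(C)C`

Notes for later, one step only. C6 carries three things: a methylthio group, a double bond to S3, and O4. O4 leads on to C7, a methylene, and C7 is joined to C2. C2 is double-bonded to C8, and C8 holds one hydrogen and a trimethylsilyloxy group. So S3, C6, O4, C7, C2 and C8 form a chain, and its two ends are S3 and C8.

The step as drawn: `CS[C:6](=[S:3])[O:4][CH2:7]/[CH:2]=[CH:8]/O[Si](C)(C)C>>CS[C:6]([S:3][C@H:8](O[Si](C)(C)C)[CH:2]=[CH2:7])=[O:4]`

As drawn, from left to right, this step is a [3,3] rearrangement of an O-allylic thiono compound to the S-allylic thiolo compound, drawn as one step.

Reading across the arrow, S3-C8 forms and O4-C7 breaks. C6 holds S3 and O4 on both sides, so only the double bond moves between them: C6-O4 rises to a double bond and S3-C6 drops to a single bond. The three carbons C7, C2 and C8 also stay linked on both sides: C7-C2 rises to a double bond and C2-C8 drops to a single bond. The methylthio group on C6 and the trimethylsilyloxy group on C8 come through as drawn, and C7 is now a methylene end.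

What stays open is where the transition state lies and how the two drawn bond changes are timed.

For these notes, unless the sentence names something else, read every energy as electronic energy at B3LYP-D3(BJ)/def2-SVP in the gas phase and every barrier as measured from the minimum at the reactant end of the path. Also, the bond orders are of Wiberg's kind, in the IAO basis.

Take S3-C8 and O4-C7: once 1% of the stretch of the path in which the bonds change lies behind, the electronic energy at B3LYP-D3(BJ)/def2-SVP in the gas phase has come to 8.5 kcal/mol above the minimum at the reactant end of the path; S3-C8 measures 2.93 Å (bond order 0.03), O4-C7 measures 1.55 Å (0.79).

Where on the way does the transition state lie? 34% of the stretch of the path in which the bonds change lies before the transition state. As for the bonds themselves, at the transition state the two forming and breaking bonds stand, on average, at 46% of their change in bond order; under 40% counts as early and over 60% as late, so it is central; the per cent of the stretch measures something else, the place on the way.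

Which of S3-C8 and O4-C7 has come further at the saddle point? At the transition state, S3-C8 is less advanced than O4-C7.

How long are S3-C8 and O4-C7 there? Once 34% of the stretch of the path in which the bonds change lies behind, the electronic energy at B3LYP-D3(BJ)/def2-SVP in the gas phase has come to 17.5 kcal/mol above the minimum at the reactant end of the path; S3-C8 measures 2.76 Å (bond order 0.21), O4-C7 measures 2.10 Å (0.26).

The climb to the transition state comes out as a 17.5 kcal/mol barrier in electronic energy above the minimum at the reactant end of the path at B3LYP-D3(BJ)/def2-SVP in the gas phase. Beside it stands a 23.6 kcal/mol barrier in electronic energy above the minimum at the reactant end of the path at ωB97M-V/def2-TZVP//B3LYP-D3(BJ)/def2-SVP in the gas phase. At this transition state the reacting atoms form a ring of six atoms, a boat.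

As for the course of the step, the path runs in one stage.

Do O4-C7 and S3-C8 change together or one after the other? Along the path O4-C7 changes before S3-C8. Placed on the stretch, O4-C7 reaches half of its change at 23% of the stretch of the path in which the bonds change, and S3-C8 reaches half of its change at 60% of that stretch.

Now look again at S3-C8 and O4-C7: once 99% of the stretch of the path in which the bonds change lies behind, the electronic energy at B3LYP-D3(BJ)/def2-SVP in the gas phase has come to 8.1 kcal/mol above the minimum at the reactant end of the path; S3-C8 measures 2.01 Å (bond order 0.81), O4-C7 measures 2.72 Å (0.01).

The point at 99% of that stretch is not the path's end: its energy stands 11.1 kcal/mol above the minimum at the product end of the path. The step as a whole comes with a reaction energy of -3.0 kcal/mol in electronic energy between the minima at the two ends of the path at B3LYP-D3(BJ)/def2-SVP in the gas phase.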